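Which bonds have to be made and broken in `CCCS(=O)(=O)[N:5]=[S:7](CC)[CH2:1][CH3:3]>>CCCS(=O)(=O)[NH:5][S:7]CC.[CH2:1]=[CH2:3]`? H3-N5 forms, H3-C3 breaks and C1-S7 breaks.

The step drawn here, read from left to right, is a syn elimination of a sulfilimine over five centres, the nitrogen taking the beta hydrogen, giving an alkene and a sulfenamide.

What sits at the reacting atoms of `CCCS(=O)(=O)[N:5]=[S:7](CC)[CH2:1][CH3:3]`? S7 carries two ethyl groups and a double bond to N5. N5 has one further neighbour, the sulfur of the propylsulfonyl group, which itself bears two oxygen atoms and the propyl chain.

Which of the two ethyl groups reacts? The labels mark it: C1 is its methylene carbon, bonded to S7, and C3 is its methyl end, which holds H3.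

What is new in the products? The two-carbon unit leaves as `[CH2:1]=[CH2:3]`, and C3-C1 rises to a double bond there. In the sulfenamide `CCCS(=O)(=O)[NH:5][S:7]CC`, H3-N5 is the new bond. N5 now bears the former H3, the propylsulfonyl group and a single bond to S7, and S7 bears N5 and one ethyl group.

Measured from the reactant at its lowest located minimum, the two barriers share one level, B3LYP-D3(BJ)/def2-SVP in the gas phase, which also gave geometries and harmonic frequencies; in this class one molecule passes through the saddle point. The zero-point energy is the vibrational energy left at absolute zero; the saddle point's share less the starting point's is added to the electronic barrier. For this step the calculation gives 28.3 kcal/mol in electronic energy and 24.4 kcal/mol with zero-point energy: its correction is -3.9 kcal/mol. Among 95 steps of this class the correction runs from -3.9 kcal/mol to -3.5 kcal/mol in four cases of five, with -3.7 kcal/mol as its median; the step told here lies at the lower end of that range. On a further step of the class take 3.7 kcal/mol off the electronic barrier and keep a margin of 0.2 kcal/mol: that held in at least four of five counted steps. 28.3 kcal/mol less 3.7 kcal/mol leaves 24.6 kcal/mol; computed: 24.4 kcal/mol; the gap, 0.2 kcal/mol, lies inside the margin. With the geometries unchanged, a better level, ωB97M-V/def2-TZVP, gives this step an electronic barrier of 36.2 kcal/mol.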